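Start from what sits at the reacting atoms, as drawn: `C=[CH:5][CH:9]=O.N/[CH:8]=[CH:2]\N>>C=[CH:5][C@@H:8](N)[C@@H:2](N)[CH:9]=O`. A class here gathers steps in which the same bonds change; in this step two carbon-carbon bonds form, a carbon-carbon bond breaks and a carbon-carbon double bond becomes a single bond; its fellow members are steps that start from two molecules, from a public data set, recomputed here. The class takes in which changing bonds share an atom and leaves out all else in a structure; in size the members go up to 10 non-hydrogen atoms.

Propenal is one molecule: C9 is its aldehyde carbon, with a double bond to oxygen and a hydrogen, and it is bonded to C5, a vinyl carbon carrying a hydrogen and a double bond to the methylene end. The other molecule is diaminoethene, with C2 and C8 joined by the double bond, each carrying one amino group and one hydrogen, the two amino groups drawn cis. All four reacting atoms are carbons, and each carries one hydrogen. C9-C5 breaks, which parts the aldehyde carbon from the vinyl carbon. C2-C9 forms, joining the aldehyde carbon to one carbon of the diaminoethene, and C8-C5 forms, joining the vinyl carbon to the other. C2-C8 drops to a single bond. At the saddle point the reacting atoms make a ring of four atoms: C2, C8, C5, C9. The open-chain product has C2 bearing an amino group and the aldehyde group, and C8 bearing an amino group and the vinyl group, with both carbons drawn as stereocentres.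

Measured from the separated molecules, the two barriers share one level, B3LYP-D3(BJ)/def2-SVP in the gas phase, which also gave geometries and harmonic frequencies; in this class two molecules meet at the saddle point. No vibration is ever at rest; what all of them keep at absolute zero is the zero-point energy, and its change enters the barrier. With zero-point energy the barrier of this step reads 39.7 kcal/mol, in electronic energy 37.8 kcal/mol: they differ by the correction, +1.9 kcal/mol. In the 186 steps counted for this class the median correction is +0.9 kcal/mol, four in five from +0.1 kcal/mol to +1.5 kcal/mol; this step's correction lies over that range. With 0.9 kcal/mol added, the electronic barrier met the barrier with zero-point energy within 0.8 kcal/mol in at least four of five counted steps; the same serves for a further step of the class. Tried on this step: 37.8 kcal/mol and 0.9 kcal/mol add up to 38.7 kcal/mol; the calculation gives 39.7 kcal/mol: 1.0 kcal/mol off, outside the margin.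

How often such an estimate holds was counted on some computed cases of the class; for further cases it may hold less often.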